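The nitrone `[CH2:6]=[N+:3]([O-:7])C1CC1` carries a cyclopropyl group on its nitrogen N3, and the imine `[CH2:9]=[N:8]COC` carries a methoxymethyl group on its nitrogen N8. The whole reaction is drawn as `C1CC1[N+:3](=[CH2:6])[O-:7].COC[N:8]=[CH2:9]>>COC[N:8]1[CH2:6][N:3](C2CC2)[O:7][CH2:9]1`. The step drawn here, read from left to right, is a 1,3-dipolar cycloaddition of a nitrone to an imine. In the nitrone, N3 bears a formal positive charge, is double-bonded to the methylene carbon C6 and is single-bonded to O7, which bears a formal negative charge. In the imine, N8 is double-bonded to the methylene carbon C9. Two bonds form between the two molecules: C6-N8, from the methylene carbon of the nitrone to the imine nitrogen, and O7-C9, from the nitrone oxygen to the methylene carbon of the imine. In the same step C6-N3 drops to a single bond and N8-C9 drops to a single bond. At the transition state the reacting atoms form a ring of five atoms, and the shape is endo. The product `COC[N:8]1[CH2:9][O:7][N:3](C2CC2)[CH2:6]1` holds a new ring free of double bonds and formal charges, in which C6 stands between N3 and N8, and C9 stands between O7 and N8. The two barriers told here count from the separated molecules; in this class two molecules meet at the saddle point; all at B3LYP-D3(BJ)/def2-SVP, geometries and harmonic frequencies too, as ideal gases at 298.15 K and 1 atm each. To reach a free energy of activation the electronic barrier is corrected for zero-point energy, for thermal enthalpy and, through minus the temperature times its change, for entropy. In free energy the barrier of this step reads 19.1 kcal/mol, in electronic energy 4.4 kcal/mol: they differ by the correction, +14.7 kcal/mol. +13.4 kcal/mol is the entropy term by itself: where two molecules moved and turned freely, one unit does so at the saddle point, and the rest has become vibration. In the 64 steps counted for this class the median correction is +15.0 kcal/mol, four in five from +14.4 kcal/mol to +15.8 kcal/mol; this step's correction lies inside that range. A margin of 0.8 kcal/mol around the electronic barrier plus 15.0 kcal/mol took in at least four in five of these steps: keep it for a further step. Tried on this step: 4.4 kcal/mol and 15.0 kcal/mol add up to 19.4 kcal/mol; the calculation gives 19.1 kcal/mol: 0.3 kcal/mol off, inside the margin.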